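`C=[CH:7]C/[C:1](O)=[C:8](/C)[NH2:9]`

Bonds made and broken in this step: H9-H7 forms and C1-C7 forms, C7-H7 breaks and N9-H9 breaks. The starting molecule is `C=[CH:7]C/[C:1](O)=[C:8](/C)[NH2:9]`. C7 is the inner carbon of the terminal vinyl group and carries H7. One methylene group links C7 to C1. C1 bears the hydroxyl group and is drawn with a double bond to C8. C8 carries a methyl group and the amino nitrogen N9, and H9 is one of the hydrogens on N9.

Joining C1 to C7 closes a three-membered ring out of C1, the methylene carbon and C7. C7 gives up H7 and keeps its double bond to the terminal methylene carbon, which now stands outside the small ring. N9 gives up H9. C1-C8 drops to a single bond and C8-N9 rises to a double bond, so the product side reads `[H]/[N:9]=[C:8](\C)[C:1]1(O)C[C:7]1=C` plus `[H][H]`. At the saddle point the reacting atoms form a ring of six atoms: C1, C8, N9, H9, H7 and C7.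

Questions for later: how high is the barrier for all this in one step, what does the reaction energy come to, and how does each answer differ from one level to another?

Convention for these notes: the level is B3LYP-D3(BJ)/def2-SVP in the gas phase and the energies are given in electronic energy, unless something else is named; a barrier is counted from the minimum at the reactant end of the path. For the barrier, the optimised structures yield an 83.0 kcal/mol barrier in electronic energy above the minimum at the reactant end of the path at B3LYP-D3(BJ)/def2-SVP in the gas phase. Between the two ends, the calculation finds a reaction energy of 48.1 kcal/mol in electronic energy between the minima at the two ends of the path at B3LYP-D3(BJ)/def2-SVP in the gas phase.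

Now the single points, starting with the level nearest in name. This one has an 84.7 kcal/mol barrier in electronic energy above the minimum at the reactant end of the path at B3LYP/def2-SVP//B3LYP-D3(BJ)/def2-SVP in the gas phase. As a shift, set against B3LYP-D3(BJ)/def2-SVP, B3LYP/def2-SVP//B3LYP-D3(BJ)/def2-SVP raises the barrier, counted from the minimum at the reactant end of the path, by 1.8 kcal/mol, both in electronic energy in the gas phase. Its end-to-end value is a reaction energy of 47.7 kcal/mol in electronic energy between the minima at the two ends of the path at B3LYP/def2-SVP//B3LYP-D3(BJ)/def2-SVP in the gas phase.

Next level in the list. Here I note an 89.6 kcal/mol barrier in electronic energy above the minimum at the reactant end of the path at M06-2X/def2-TZVP//B3LYP-D3(BJ)/def2-SVP in the gas phase. Set against B3LYP-D3(BJ)/def2-SVP, M06-2X/def2-TZVP//B3LYP-D3(BJ)/def2-SVP raises the barrier, counted from the minimum at the reactant end of the path, by 6.6 kcal/mol, both in electronic energy in the gas phase. Alongside comes a reaction energy of 46.7 kcal/mol in electronic energy between the minima at the two ends of the path at M06-2X/def2-TZVP//B3LYP-D3(BJ)/def2-SVP in the gas phase.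

The remaining level. For the two ends it has a reaction energy of 47.5 kcal/mol in electronic energy between the minima at the two ends of the path at ωB97M-V/def2-TZVP//B3LYP-D3(BJ)/def2-SVP in the gas phase. The saddle point comes out with a 91.3 kcal/mol barrier in electronic energy above the minimum at the reactant end of the path at ωB97M-V/def2-TZVP//B3LYP-D3(BJ)/def2-SVP in the gas phase. Set against B3LYP-D3(BJ)/def2-SVP, ωB97M-V/def2-TZVP//B3LYP-D3(BJ)/def2-SVP raises the barrier, counted from the minimum at the reactant end of the path, by 8.3 kcal/mol, both in electronic energy in the gas phase.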